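Which bonds have to be made and broken when `[CH3:6][OH:1].C/[N:9]=[CH:8]/c1ccc(F)cc1>>[CH2:6]=[O:1].C[NH:9][CH2:8]c1ccc(F)cc1` runs from left to right, and how far does its barrier depend on the calculation behind it?

Two bonds have to be made, H6-C8 and H1-N9, and two have to be broken, H6-C6 and O1-H1. The step drawn here, read from left to right, is an uncatalysed transfer of two hydrogens from an alcohol to an imine.

Start with the left side. The alcohol is methanol: C6 carries three hydrogens, H6 among them, and is joined to O1, which carries H1. No other group sits at either of these two atoms. The imine has a double bond between C8 and N9. N9 carries a methyl group. C8 carries one hydrogen and a benzene ring, and fluorine sits on the ring carbon opposite the one bonded to C8. The double bond is drawn with the methyl group and the ring on opposite sides.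

Now follow the two hydrogens. H6 passes from C6 to C8, from carbon to carbon, and H1 passes from O1 to N9, from oxygen to nitrogen. C6 stays joined to O1 and C8 stays joined to N9, and no bond links a heavy atom of methanol to one of the imine. C6-O1 rises to a double bond, which gives formaldehyde, with two hydrogens left on C6. C8-N9 drops to a single bond, which gives a secondary amine: N9 now bears the former H1, and C8 now bears the former H6.

Geometries from B3LYP-D3(BJ)/def2-SVP; on them electronic energies in the gas phase, barriers from the separated molecules. 31.9 kcal/mol at M06-2X/def2-TZVP, 31.5 kcal/mol at ωB97M-V/def2-TZVP: this step's barrier moves by -0.4 kcal/mol between the two. Of its class 76 steps are computed alike: for them that move has a median of -0.2 kcal/mol, and eight of ten lie between -0.6 kcal/mol and +0.1 kcal/mol: this step lies inside that span. A small median move, -0.2 kcal/mol: what counts on a next step of this class computed alike is the allowance, 0.4 kcal/mol around the barrier at M06-2X/def2-TZVP with the median added: it held in eight of ten or more of these steps. On this step itself 31.9 kcal/mol with the median added gives 31.7 kcal/mol, 0.2 kcal/mol from the 31.5 kcal/mol at ωB97M-V/def2-TZVP: within that allowance; taken as it is, the barrier at M06-2X/def2-TZVP misses that at ωB97M-V/def2-TZVP by 0.4 kcal/mol; this step is one of the 76 steps counted.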